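Faced with `COC(=O)[C:6](/[CH:2]=[N:1]/c1ccco1)=[N+:3]=[N-:7]>>COC(=O)[c:6]1[cH:2][n:1](-c2ccco2)[n:7][n:3]1`, the forecaster pictured a redistribution of pi electrons along the chain C6, C2, N1, N7, N3, with the ring closing at the new N1-N7 bond. As drawn, from left to right, this step is a ring closure of an alpha-diazoimine to a 1,2,3-triazole.

The drawing itself can be read before anything is computed. In the reactant, C6 carries the ester group and is bonded to C2, and C2 is joined by a double bond to N1, which bears the furyl group. C6 is also the carbon of the diazo unit, in which N3 has a formal positive charge and N7 a formal negative charge. In the product, the five ring atoms run C6, C2, N1, N7, N3 and back to C6. N1-N7 forms, and no connection between atoms is lost as drawn. The ester and furyl groups appear on both sides of the arrow, unchanged.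

From these structures the forecaster built its estimate in several moves. The forecaster assumed that the arrangement across the C2-N1 double bond aimed the N1 lone pair at the diazo end, so that no costly isomerization would come first. The furyl group on N1 was thought to act as a mild pi donor, which should help the attack on N7. The forecaster reasoned that the ester group would stabilize the open reactant and raise the barrier somewhat, but that its conjugation with the product ring would keep the penalty modest. The forecaster expected a strongly exothermic step on reaching the triazole. The forecaster concluded that such a closure of a preorganized chain would pass an early transition state, with N1-N7 still long at that point. The forecaster reasoned its way from this to one figure for the barrier and one for the N1-N7 distance at the transition state.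

The discussion now turns from the drawing to the calculation. What follows is electronic energy at ωB97M-V/def2-TZVP on geometries from B3LYP-D3(BJ)/def2-SVP in the gas phase wherever nothing else is named, with each barrier counted from the minimum at the reactant end of the path. The surroundings can be dealt with at the outset. Going from the gas phase to the SMD (solvation model based on density) continuum model of toluene at B3LYP-D3(BJ)/def2-SVP, in electronic energy, moves the barrier, counted from the reactant at its lowest located minimum, by 0.6 kcal/mol, which counts as about the same. For the other solvent, going from the gas phase to the SMD (solvation model based on density) continuum model of acetonitrile at B3LYP-D3(BJ)/def2-SVP, in electronic energy, moves the barrier, counted from the reactant at its lowest located minimum, by 0.4 kcal/mol, which counts as about the same.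

How high does the saddle point stand, and how much does the answer depend on the method? Keeping the structures of the saddle point and of the minima on both sides as B3LYP-D3(BJ)/def2-SVP gave them, the barrier in electronic energy above the minimum at the reactant end of the path in the gas phase is 9.6 kcal/mol at B3LYP-D3(BJ)/def2-SVP, 13.8 kcal/mol at M06-2X/6-311+G(d,p), 9.8 kcal/mol at PBE0-D3(BJ)/def2-TZVP, 11.3 kcal/mol at ωB97X-D/6-311+G(d,p) and 11.2 kcal/mol at ωB97M-V/def2-TZVP. The blind forecast of 15.0 kcal/mol for the barrier in electronic energy above the minimum at the reactant end of the path at ωB97M-V/def2-TZVP//B3LYP-D3(BJ)/def2-SVP in the gas phase came out 3.8 kcal/mol too high. The step as a whole has a reaction energy in electronic energy between the minima at the two ends of the path at ωB97M-V/def2-TZVP//B3LYP-D3(BJ)/def2-SVP in the gas phase that comes to -13.1 kcal/mol.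

The geometry of the saddle point is the next matter. This structure has a single imaginary frequency of 148i cm-1. At the forming bond, the optimised structure has N1-N7 measuring 2.06 Å at the transition state; the forecast of 2.08 Å for N1-N7 came out 0.02 Å too long, which counts as a hit. Then comes N1-N7 measuring 1.37 Å at the product end of the path.

How far have the bonds come at the saddle point? By bond order is meant the Wiberg bond order in the IAO basis, by charge the IAO charge, at B3LYP-D3(BJ)/def2-SVP. The forming bond has a bond order of 0.43 for N1-N7 at the transition state, and N1-N7 has made 34% of its change in bond order. Around C2 the same structure shows a bond order of 1.22 for C2-C6 and a bond order of 1.59 for N1-C2. At the diazo end there is a bond order of 2.16 for N3-N7.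

The charges on the two nitrogen atoms joined by the new bond come next. The reactant has N1 with a charge of -0.30 e at the reactant end of the path and N7 with a charge of -0.03 e. The saddle point has N1 with a charge of -0.20 e at the transition state and N7 with a charge of -0.02 e.

Along the path the bonds change in one stage. On the position of the saddle point along that path, the blind forecast that the transition state would be early holds: this is an early transition state.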